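`C[N+:6]([B-:4](F)(F)[CH2:9][C:1](c1cccc(C#N)c1)=[CH2:7])=[CH2:8]>>C[N:6]([B:4](F)F)[CH2:8][CH2:7][C:1](c1cccc(C#N)c1)=[CH2:9]`

`COC(OC)[C:1](=[CH2:7])[CH2:9][B-:4](F)(F)[N+:6](C)=[CH2:8]>>COC(OC)[C:1]([CH2:7][CH2:8][N:6](C)[B:4](F)F)=[CH2:9]`

The two reactions drawn here belong to one class: read from left to right, each is a transfer of the allyl group from boron to the imine carbon within the adduct of an allylborane with an imine, over a ring of six, giving an aminoborane.

The two structures differ at one place, the group on C1. In the 3-cyanophenyl member, C1 carries a benzene ring with a cyano group meta to C1; in the dimethoxymethyl member, C1 carries a carbon bearing one hydrogen and two methoxy groups. The rest of the reactant is shared. Boron B4 bears two fluorines, the methylene carbon C9 and the nitrogen N6, and has a formal negative charge. N6 has a formal positive charge, bears a methyl group and is double-bonded to the methylene carbon C8. C9 is joined to C1, and C1 is double-bonded to the terminal methylene carbon C7.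

In both reactions, C7-C8 forms and C9-B4 breaks. C1-C9 rises to a double bond, while C7-C1 and N6-C8 each drop to a single bond. C1 itself neither gains nor loses a neighbour; it stands next to C7 and C9, the carbons at which the new bond forms and the old one breaks, and the varied group is attached directly to it.

Each product is a neutral aminoborane with no formal charges. N6 bears the methyl group and B4, which keeps its two fluorines, and a chain runs from N6 through C8 and C7 to C1, where C9 is now the terminal methylene carbon.

All barriers here are electronic energies in the gas phase; a barrier means, for both members, the height above the reactant at its lowest located minimum; the geometries come from B3LYP-D3(BJ)/def2-SVP for both levels; a gap is called only where it is larger than 1.0 kcal/mol.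

At B3LYP/def2-SVP, the 3-cyanophenyl member has a barrier of 4.4 kcal/mol and the dimethoxymethyl member one of 6.9 kcal/mol, a gap of 2.5 kcal/mol with the 3-cyanophenyl member as the lower.

The 3-cyanophenyl member's barrier stands at 4.7 kcal/mol and the dimethoxymethyl member's at 6.2 kcal/mol at B3LYP-D3(BJ)/def2-SVP, a gap of 1.5 kcal/mol with the 3-cyanophenyl member as the lower.

The change from B3LYP/def2-SVP to B3LYP-D3(BJ)/def2-SVP moves the 3-cyanophenyl member's barrier by +0.3 kcal/mol and the dimethoxymethyl member's by -0.7 kcal/mol; the dimethoxymethyl member's barrier less the 3-cyanophenyl member's makes a gap of +2.5 kcal/mol before the change and of +1.5 kcal/mol after, a move of 1.0 kcal/mol.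

Among 182 counted pairs that 134 reactions of the class form, by size, the median move is 1.4 kcal/mol for a barrier and 0.4 kcal/mol for a gap, and eight gaps of ten move by 1.5 kcal/mol or less; taken over the 113 pairs whose gap is called at B3LYP/def2-SVP: the same order at B3LYP-D3(BJ)/def2-SVP in 99, the other order in none, too close to call in 14; the class's count takes in this pair too.

When a further pair of the class is taken up, the gap at B3LYP/def2-SVP stands for the gap at B3LYP-D3(BJ)/def2-SVP, give or take 1.5 kcal/mol in eight cases of ten; against a gap's 0.4 kcal/mol, a barrier's own median move is 1.4 kcal/mol: twice as much or more; what is counted is what the change of level does to a pair's gap, not the error of either level.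

Here the gap moves by 1.0 kcal/mol, which is within the allowance of 1.5 kcal/mol; the 3-cyanophenyl member has the lower barrier at B3LYP/def2-SVP and at B3LYP-D3(BJ)/def2-SVP alike: the order holds.

How often such an estimate holds was counted on some computed cases of the class; for further cases it may hold less often.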